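`Brc1ccc([C:7](=[CH2:1])[N-:4][N+:3]#[C:6]c2ccccc2)cc1`

The reaction as drawn carries a para-bromophenyl ring on C7 and an unsubstituted phenyl ring on C6: `Brc1ccc([C:7](=[CH2:1])[N-:4][N+:3]#[C:6]c2ccccc2)cc1>>Brc1ccc([C:7]2=[N:4][N:3]=[C:6](c3ccccc3)[CH2:1]2)cc1`. As drawn, from left to right, this step is a 1,5-electrocyclisation of an N-vinyl nitrile imine.

The reactant is an open chain of five heavy atoms, running C1, C7, N4, N3, C6, with an aryl ring on two of them. The vinyl part consists of C1 and C7. C1 is a terminal methylene group, bearing two hydrogens and double-bonded to C7. C7 bears the para-bromophenyl ring and is singly bonded to N4. The nitrile imine part consists of N4, N3 and C6. N4 carries a formal negative charge and has two neighbours, C7 and N3. N3 carries a formal positive charge and is triple-bonded to C6. C6 bears the phenyl ring and no hydrogen. The bromine stands on the ring para to C7, outside the chain. C1 and C6, the two ends of the chain, are unbonded in the reactant.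

In the step, C6-C1 forms as the one new bond, and it closes the chain into a ring. N4-C7 rises to a double bond. C7-C1 drops to a single bond. C6-N3 drops from a triple to a double bond. The nitrogen-nitrogen bond is drawn single on both sides, and no hydrogen changes place. The product is a neutral five-membered ring of three carbons and two nitrogens, in which C1 is now a ring methylene group bonded to both C6 and C7, and the formal charges of the reactant are gone.

In this class one molecule passes through the saddle point; level, geometries and harmonic frequencies: B3LYP-D3(BJ)/def2-SVP, gas phase; both barriers count from the reactant at its lowest located minimum. Zero-point energy is what a molecule's vibrations keep at absolute zero; a barrier takes in its change from starting point to saddle point. This reaction's barrier: 16.1 kcal/mol in electronic energy, 15.5 kcal/mol with zero-point energy; the correction is -0.6 kcal/mol. Over 99 counted reactions of the class: a median of -0.7 kcal/mol, -0.8 kcal/mol to -0.5 kcal/mol for four in five. Among these reactions a correction of -0.7 kcal/mol brought the electronic barrier to the one with zero-point energy, within a margin of 0.2 kcal/mol, in at least four cases in five. What the median correction gives here, 15.4 kcal/mol, misses the computed 15.5 kcal/mol by 0.1 kcal/mol: inside the margin.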